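`C[c:9]1[n:8][n:4][n:3](-c2ccoc2)[n:5]1`

What becomes of the bonds C9-N8, N3-N4, C9-N5 and N4-N8 in `C[c:9]1[n:8][n:4][n:3](-c2ccoc2)[n:5]1>>C[C:9]#[N+:5][N-:3]c1ccoc1.[N:8]#[N:4]`?

The step drawn here, read from left to right, is a loss of dinitrogen from a 2,5-disubstituted tetrazole to a nitrile imine. C9-N8 and N3-N4 have to break, and those are the two bonds that are lost outright. C9-N5 and N4-N8 are links that remain, and each ends as a triple bond.

Look at the reactant, `C[c:9]1[n:8][n:4][n:3](-c2ccoc2)[n:5]1`. Its ring has five atoms, one carbon and four nitrogens, and going around it you meet C9, N8, N4, N3 and N5. Drawn with alternating bonds, the ring has C9-N5 and N4-N8 as its double bonds, with C9-N8 and N3-N4 among its single bonds. N3 is bonded to both N4 and N5. Outside the ring, C9 bears a methyl group and N3 bears a furan ring, attached through a carbon that has no bond to the furan oxygen. N4, N5 and N8 carry no substituent.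

The ring opens at two places. Breaking C9-N8 separates N8 from the carbon, and breaking N3-N4 separates N4 from the substituted nitrogen. N8 and N4 leave as one unit, still bonded to each other, and that unit is `[N:8]#[N:4]`, with N4-N8 as its triple bond. The three ring atoms left behind, C9, N5 and N3, make up an open chain in `C[C:9]#[N+:5][N-:3]c1ccoc1`: C9-N5 is a triple bond there, N5 carries a formal positive charge and N3 a formal negative charge. The methyl group stays on C9 and the furan ring stays on N3, and the bonds within the furan ring are the same on both sides of the arrow.

B3LYP-D3(BJ)/def2-SVP for energies, geometries and harmonic frequencies alike, an ideal gas at 298.15 K and 1 atm; in this class one molecule passes through the saddle point, and barriers count from the minimum at the reactant end of the path. Added here are the changes in zero-point energy and thermal enthalpy and the entropy term, which is minus the temperature times the change in entropy. The barrier goes from 39.6 kcal/mol in electronic energy to 35.1 kcal/mol in free energy: by -4.5 kcal/mol. The entropy term alone comes to -1.5 kcal/mol: a single molecule keeps its translation and nearly all its rotation on the way to the saddle point. Over 56 counted reactions of the class: a median of -4.3 kcal/mol, -4.9 kcal/mol to -3.9 kcal/mol for four in five; here it lies inside that range. Taking 4.3 kcal/mol off the electronic barrier of each of these reactions gave the one in free energy to within 0.6 kcal/mol in at least four cases in five: the margin to keep. For this reaction the median correction gives 35.3 kcal/mol, the computed barrier 35.1 kcal/mol: a gap of 0.2 kcal/mol, inside the margin.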